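The groups at the reacting atoms can be read from the drawing: `CC(C)O[C:9](=[O:4])[CH:6]=[C:3]=[O:1].CCC[CH:7]=[O:8]>>CCC[C@@H:7]1[O:4][C:9](OC(C)C)=[CH:6][C:3](=[O:1])[O:8]1`. As drawn, from left to right, this step is a [4+2] cycloaddition of an alpha-oxoketene with a carbonyl compound to a 1,3-dioxin-4-one. The first reactant, `CC(C)O[C:9](=[O:4])[CH:6]=[C:3]=[O:1]`, has its ketene carbon C3 doubly bonded to O1 and to C6; C6 carries one hydrogen and is joined to C9, the carbonyl carbon of an isopropyl ester group, whose carbonyl oxygen is O4. The second reactant, `CCC[CH:7]=[O:8]`, is butanal: its aldehyde carbon C7 carries a propyl group and one hydrogen, and O8 is its carbonyl oxygen. The product is `CCC[C@H:7]1[O:8][C:3](=[O:1])[CH:6]=[C:9](OC(C)C)[O:4]1`, with a six-membered ring made up of C7, O4, C9, C6, C3 and O8. Two bonds form: O4-C7 joins the ester oxygen to the aldehyde carbon, and C3-O8 joins the ketene carbon to the aldehyde oxygen. No atom leaves either molecule, and no connection between atoms is lost. O4-C9 drops to a single bond, C6-C3 drops to a single bond, C7-O8 drops to a single bond, and C9-C6 rises to a double bond. In the product C7 is a stereocentre bearing both ring oxygens, drawn with one configuration, and the isopropoxy group stands on the ring carbon C9. Only the level of the energy changes: the geometries are those of B3LYP-D3(BJ)/def2-SVP; each reaction energy is taken between the separate, relaxed molecules of the two sides; all energies are electronic energies in the gas phase. The reaction energy of this step is -20.0 kcal/mol at M06-2X/def2-TZVP, -18.1 kcal/mol at ωB97M-V/def2-TZVP: a shift of +1.9 kcal/mol. Among the 473 steps counted for this class, the median shift is +1.9 kcal/mol and eight of ten fall between +1.2 kcal/mol and +2.5 kcal/mol; this step is among those counted and lies inside that span. As to a further step of the class, the class's rule gives its reaction energy at ωB97M-V/def2-TZVP as the one at M06-2X/def2-TZVP plus 1.9 kcal/mol, allowing 0.7 kcal/mol (how far the span above reaches from its median); the margin is on the shift between the two levels alone, not on how accurate either level is. On this step -20.0 kcal/mol plus 1.9 kcal/mol gives -18.1 kcal/mol, which is the value computed at ωB97M-V/def2-TZVP to the tenth.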